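The diazo compound `CC(C)(C)[CH:8]=[N+:1]=[N-:3]` carries a tert-butyl group on C8, and C8 holds one hydrogen besides. C8 is bonded to N1, and N1 to N3; as drawn, N1 bears a formal positive charge and N3, at the end of the chain, a formal negative one. The alkyne `CO[C:2]#[CH:5]` has its triple bond between C2 and C5. C2 bears a methoxy group through the oxygen, and C5 bears one hydrogen.

Read from left to right, the step is drawn as `CC(C)(C)[CH:8]=[N+:1]=[N-:3].CO[C:2]#[CH:5]>>CO[C:2]1=[CH:5][C@H:8](C(C)(C)C)[N:1]=[N:3]1`. As drawn, from left to right, this step is a 1,3-dipolar cycloaddition of a diazo compound to an alkyne.

Two bonds form: C8-C5 joins the carbon with the tert-butyl group to the hydrogen-bearing end of the alkyne, and N3-C2 joins the end nitrogen to the carbon with the methoxy group. C8-N1 drops to a single bond, and C5-C2 is drawn triple on the left and double on the right. The tert-butyl group stays on C8, which is drawn as a stereocentre on the right, and the methoxy group stays on C2. The product as drawn holds a five-membered ring and carries no formal charges.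

To follow the step along its path, two conventions come in. Here, energies are given in electronic energy at B3LYP-D3(BJ)/def2-SVP in the gas phase and a barrier is counted from the complex of the two partners, unless something else is named. Besides, the bond orders are of Wiberg's kind, in the IAO basis and the charges are IAO charges.

The atoms to look at are C8 and C5, and with them N3 and C2. The point at 26% of the stretch of the path in which the bonds change has an electronic energy at B3LYP-D3(BJ)/def2-SVP in the gas phase of 15.8 kcal/mol above the complex of the two partners, with 2.30 Å for C8-C5 (bond order 0.26), 2.46 Å for N3-C2 (0.19).

Where does the transition state lie on this stretch? 27% of the stretch of the path in which the bonds change lies before the transition state.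

How high is that transition state? The calculation arrives at a barrier that comes to 15.8 kcal/mol above the complex of the two partners, in electronic energy at B3LYP-D3(BJ)/def2-SVP in the gas phase. Right beside it stands a barrier that comes to 18.3 kcal/mol above the complex of the two partners, in electronic energy at ωB97M-V/def2-TZVP//B3LYP-D3(BJ)/def2-SVP in the gas phase.

How far have the two forming bonds come at the transition state? Early or late is judged here by the bond orders: on average the two forming bonds have come 23% of their way at the transition state (early under 40%, late over 60%), which makes it early; the place on the way, in per cent of the stretch, is a second measure. Along the path the bonds change in one stage.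

The next place to look is again at C8 and C5, and at N3 and C2. The point at 49% of the stretch of the path in which the bonds change has an electronic energy at B3LYP-D3(BJ)/def2-SVP in the gas phase of 5.1 kcal/mol above the complex of the two partners, with 1.99 Å for C8-C5 (bond order 0.67), 2.19 Å for N3-C2 (0.49). At 49% of that stretch the path is not yet at its end: the energy there lies 66.7 kcal/mol above the minimum at the product end of the path. The step as a whole has a reaction energy that comes to -61.6 kcal/mol between the minima at the two ends of the path, in electronic energy at B3LYP-D3(BJ)/def2-SVP in the gas phase.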